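`O=[C:9]1[CH2:5][CH:4]=[CH:8][C@H:6](c2ccc(C(F)(F)F)cc2)[O:7]1`

C6 of the reactant carries an aryl ring, and that ring bears a trifluoromethyl group at its para position. C6 is also bonded to the ring oxygen O7 and to the alkene carbon C8. O7 is bonded to the carbonyl carbon C9, which is joined in turn to the methylene carbon C5. C5 is bonded to C4, and C4 and C8 share the double bond of the ring. The reactant `O=[C:9]1[CH2:5][CH:4]=[CH:8][C@H:6](c2ccc(C(F)(F)F)cc2)[O:7]1` is drawn as a six-membered unsaturated lactone.

The step drawn here, read from left to right, is a retro-hetero-Diels-Alder loss of carbon dioxide from a 3,6-dihydro-2-pyranone to a diene.

On the product side stand `O=[C:9]=[O:7]`, which holds C9 and O7, and the diene `[CH2:5]=[CH:4]/[CH:8]=[CH:6]\c1ccc(C(F)(F)F)cc1`, in which the chain C6, C8, C4, C5 carries the aryl ring on C6. The ring oxygen and the carbonyl carbon stay bonded to each other and leave as one unit. Two bonds break: C5-C9 and C6-O7. C5-C4 rises to a double bond. C8-C6 rises to a double bond. O7-C9 rises to a double bond, and C4-C8 drops to a single bond.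

From these structures alone, several things might be anticipated. The forecaster reasoned that the two sigma bonds and the shifting pi system would reorganise through a single pericyclic transition state, with no intermediate along the way. The two breaking bonds were expected to differ. The forecaster argued that C6-O7 would be a benzylic bond whose stretching would pass radical or partial cationic character into the arene. The trifluoromethyl group should temper any positive charge on C6, but it should not remove the conjugative stabilization. The forecaster reasoned that C5-C9 would have no such help between a simple methylene and the carbonyl carbon. The forecaster concluded that C6-O7 would change before C5-C9, on a path in one stage.

The forecaster expected the loss of carbon dioxide to run downhill, so the transition state should not be very late. The forecaster reasoned that both bonds would need stretching to reach the pericyclic geometry, and that the transition state would be central. The forecaster judged the barrier from thermal extrusions of this type in lactones of this ring size, and it reasoned that the aryl group would lower it relative to an unsubstituted ring.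

The path can now be followed from its reactant end, and what is said from here on concerns this one step as computed.

Energies are given in electronic energy at B3LYP-D3(BJ)/def2-SVP in the gas phase, unless something else is named, and a barrier is counted from the minimum at the reactant end of the path. The bond orders are of Wiberg's kind, in the IAO basis. The pair to read at each chosen point is C5-C9 and C6-O7, each with its length and its bond order.

4% into the stretch of the path in which the bonds change, the electronic energy at B3LYP-D3(BJ)/def2-SVP in the gas phase stands at 10.4 kcal/mol above the minimum at the reactant end of the path; C5-C9 is 1.52 Å long (bond order 0.95), C6-O7 is 1.62 Å long (0.82).

Where on the path does the summit stand? The transition state lies at 56% of the stretch of the path in which the bonds change.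

How high is that summit? The computed climb comes to a 38.0 kcal/mol barrier in electronic energy above the minimum at the reactant end of the path at B3LYP-D3(BJ)/def2-SVP in the gas phase. Beside it stands a 45.9 kcal/mol barrier in electronic energy above the minimum at the reactant end of the path at ωB97M-V/def2-TZVP//B3LYP-D3(BJ)/def2-SVP in the gas phase. The blind forecast of 31.0 kcal/mol for the barrier in electronic energy above the minimum at the reactant end of the path at B3LYP-D3(BJ)/def2-SVP in the gas phase came out 7.0 kcal/mol too low.

What do the two bonds look like in the neighbourhood of the summit? 50% into the stretch of the path in which the bonds change, the electronic energy at B3LYP-D3(BJ)/def2-SVP in the gas phase stands at 37.1 kcal/mol above the minimum at the reactant end of the path; C5-C9 is 1.70 Å long (bond order 0.71), C6-O7 is 2.18 Å long (0.33).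

Each bond also has a midpoint of its change, and the two midpoints can be placed on one scale. C6-O7 reaches half of its change at 41% of the stretch of the path in which the bonds change, and C5-C9 reaches half of its change at 64% of that stretch. At the transition state, C6-O7 is further along than C5-C9. On the sequence of the two changes, the blind forecast that C6-O7 would change before C5-C9 along the path holds: along the path C6-O7 changes before C5-C9. Regarding the place of the saddle point, the forecast that the transition state would be central holds: judged by how far the bond changes have come, the transition state is central. The forecast that the path would run in one stage holds: the path runs in one stage.

The two bonds can be read once more close to the far edge of the stretch. 98% into the stretch of the path in which the bonds change, the electronic energy at B3LYP-D3(BJ)/def2-SVP in the gas phase stands at 17.5 kcal/mol above the minimum at the reactant end of the path; C5-C9 is 2.33 Å long (bond order 0.09), C6-O7 is 2.50 Å long (0.02).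

At 98% of that stretch the path is not yet at its end: the energy there lies 19.5 kcal/mol above the minimum at the product end of the path. The calculation gives a -2.0 kcal/mol reaction energy in electronic energy between the minima at the two ends of the path at B3LYP-D3(BJ)/def2-SVP in the gas phase.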